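The heavy atoms of the bonds to make and break are all labelled in `C[Se:3]C1CC1.Clc1ccc([C:5](=[O:2])[O:7][OH:4])cc1>>C[Se@:3](C1CC1)=[O:4].Clc1ccc([C:5]([OH:2])=[O:7])cc1`: Se3-O4 and H4-O2 form, O4-H4 and O4-O7 break. The step drawn here, read from left to right, is an oxidation of a selenide to the selenoxide by a peracid. On the left stands the selenide `C[Se:3]C1CC1`, whose selenium, Se3, carries a methyl group and a cyclopropyl group. The cyclopropyl group is a three-membered ring of carbons, joined to the selenium through one ring carbon. Beside it stands the peracid `[O:2]=[C:5]([O:7][OH:4])c1ccc(Cl)cc1`, built on a benzene ring with a chlorine on the ring carbon opposite the one that bears C5. C5 carries O2 as a carbonyl oxygen and holds O7 by a single bond; O7 is bonded to O4, and O4 bears H4. On the right, the selenoxide `C[Se@@:3](=[O:4])C1CC1` has O4 drawn on Se3 by a double bond, and the drawing gives Se3 a defined configuration. The other product is the carboxylic acid `[O:7]=[C:5]([OH:2])c1ccc(Cl)cc1`. Its C5 holds O7 as the carbonyl oxygen and O2 as the hydroxyl oxygen, and the former H4 sits on O2. At that carbon, O7-C5 rises to a double bond and C5-O2 drops to a single bond. O4 passes from O7 to Se3, and H4 passes from O4 to O2. One set of geometries, optimised at B3LYP-D3(BJ)/def2-SVP, serves both levels; all energies are electronic energies in the gas phase; by reaction energy is meant the difference between the separate, relaxed molecules of the two sides. For this step the calculation gives a reaction energy of -27.8 kcal/mol at B3LYP-D3(BJ)/def2-SVP and of -34.3 kcal/mol at B3LYP-D3(BJ)/def2-TZVP, a shift of -6.5 kcal/mol. For this class (47 counted steps), the shift has a median of -7.0 kcal/mol, eight of ten from -7.6 kcal/mol to -5.8 kcal/mol; this step is among those counted and lies inside that span. As to a further step of the class, its reaction energy at B3LYP-D3(BJ)/def2-SVP less 7.0 kcal/mol stands for the one at B3LYP-D3(BJ)/def2-TZVP, with a margin of 1.2 kcal/mol, that span's farthest reach from its median; that margin is on the change of level alone. On this step: -27.8 kcal/mol less 7.0 kcal/mol gives -34.8 kcal/mol, against -34.3 kcal/mol at B3LYP-D3(BJ)/def2-TZVP; the difference, 0.5 kcal/mol, is inside the margin; without the median shift the two values lie 6.5 kcal/mol apart.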